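In `CO[c:5]1[cH:4][cH:9][cH:2]o1` a methoxy group sits on C5, next to the ring oxygen, while C2 at the other side of that oxygen carries a hydrogen. In `[O:8]=[CH:7]C1CC1` the carbonyl carbon C7 bears a cyclopropyl ring and a hydrogen, and O8 is its double-bond partner.

Which bonds must change to reach `CO[C@:5]12[CH:4]=[CH:9][C@H:2]([O:8][C@H:7]1C1CC1)O2`? C5-C7 forms and C2-O8 forms. C4-C9 rises to a double bond, and C4-C5, C2-C9 and C7-O8 drop to single bonds. The reacting atoms make a ring of six at the transition state, which is exo.

How high is the saddle point, and what does that figure depend on? A convention comes before any energy: unless something else is named, an energy here is an electronic energy at ωB97M-V/def2-TZVP on geometries from B3LYP-D3(BJ)/def2-SVP in the gas phase, and a barrier is counted from the separated molecules. For this cycloaddition the calculation gives a barrier of 30.6 kcal/mol in electronic energy above the separated molecules at ωB97M-V/def2-TZVP//B3LYP-D3(BJ)/def2-SVP in the gas phase.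

What does the vibrational ground state add? With it one obtains a barrier of 31.8 kcal/mol in electronic energy with zero-point energy above the separated molecules at ωB97M-V/def2-TZVP//B3LYP-D3(BJ)/def2-SVP in the gas phase. The thermal step comes next, and going from electronic energy to enthalpy at B3LYP-D3(BJ)/def2-SVP in the gas phase moves the barrier, counted from the separated molecules, by 0.4 kcal/mol, which counts as about the same.

What happens in free energy? Here going from electronic energy to free energy (harmonic, 1 atm) at B3LYP-D3(BJ)/def2-SVP in the gas phase raises the barrier, counted from the separated molecules, by 14.7 kcal/mol. The same saddle point then stands at a barrier of 45.4 kcal/mol in free energy (harmonic, 1 atm) above the separated molecules at ωB97M-V/def2-TZVP//B3LYP-D3(BJ)/def2-SVP in the gas phase.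

Does the handling of the low modes matter? That variant yields a barrier of 45.6 kcal/mol in free energy (low modes after Grimme, 1 atm) above the separated molecules at ωB97M-V/def2-TZVP//B3LYP-D3(BJ)/def2-SVP in the gas phase.

And the standard state? For a dissolved species the free energy refers to a fixed concentration of one mole per litre and not to a fixed pressure of gas. In that convention the computed value is a barrier of 43.7 kcal/mol in free energy (low modes after Grimme, 1 M) above the separated molecules at ωB97M-V/def2-TZVP//B3LYP-D3(BJ)/def2-SVP in the gas phase.

What do other levels make of the same geometries? Side by side, on the geometries optimised at B3LYP-D3(BJ)/def2-SVP, the saddle point's and those of the minima on both sides, the barrier in electronic energy above the separated molecules in the gas phase comes to 29.0 kcal/mol at B3LYP-D3(BJ)/def2-SVP, 27.9 kcal/mol at B3LYP-D3(BJ)/6-31G(d), 25.5 kcal/mol at PBE0-D3(BJ)/def2-SVP, 28.4 kcal/mol at PBE0-D3(BJ)/def2-TZVP and 30.6 kcal/mol at ωB97M-V/def2-TZVP. Against the geometry's own level, going from B3LYP-D3(BJ)/def2-SVP to PBE0-D3(BJ)/def2-SVP//B3LYP-D3(BJ)/def2-SVP, in electronic energy in the gas phase, lowers the barrier, counted from the separated molecules, by 3.4 kcal/mol. With the other basis, going from B3LYP-D3(BJ)/def2-SVP to B3LYP-D3(BJ)/6-31G(d)//B3LYP-D3(BJ)/def2-SVP, in electronic energy in the gas phase, lowers the barrier, counted from the separated molecules, by 1.1 kcal/mol.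

What does a surrounding medium do? For acetonitrile, going from the gas phase to the SMD (solvation model based on density) continuum model of acetonitrile at B3LYP-D3(BJ)/def2-SVP, in electronic energy, raises the barrier, counted from the separated molecules, by 1.2 kcal/mol. For toluene, going from the gas phase to the SMD (solvation model based on density) continuum model of toluene at B3LYP-D3(BJ)/def2-SVP, in electronic energy, moves the barrier, counted from the separated molecules, by 1.0 kcal/mol, which counts as about the same.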